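`O=C(c1ccc(-[c:4]2[n:3][s:1][c:6](=O)[o:7]2)cc1)C(F)(F)F`

The bonds to break are C4-O7 and S1-C6, and the reaction as drawn is `O=C(c1ccc(-[c:4]2[n:3][s:1][c:6](=O)[o:7]2)cc1)C(F)(F)F>>O=C(c1ccc([C:4]#[N+:3][S-:1])cc1)C(F)(F)F.O=[C:6]=[O:7]`. As drawn, from left to right, this step is a loss of carbon dioxide from a 1,3,4-oxathiazol-2-one to a nitrile sulfide. The reactant holds a five-membered ring, made of C4, N3, S1, C6 and O7 in that order, with O7 bonded back to C4. C6 is a ring carbonyl carbon: it carries an oxygen outside the ring, and its two ring neighbours are S1 and O7. C4 has N3 and O7 as its ring neighbours, and its third partner is a benzene ring. That benzene ring bears a second group at the para position, a ketone carbonyl with a trifluoromethyl group on it. Cutting C4-O7 and S1-C6 opens the five-membered ring and gives two molecules. One is carbon dioxide, made of C6, O7 and the oxygen that stood outside the ring. C6-O7 rises to a double bond there, and C6 has a double bond to each of its two oxygens. The other molecule is the nitrile sulfide, a chain of C4, N3 and S1 on the benzene ring. C4-N3 is drawn as a triple bond in it. N3 carries a formal positive charge and S1 a formal negative charge, and N3 is the one partner of S1. The product side has no new connection between atoms that were unbonded in the reactant. The energies are electronic, in the gas phase; the two levels differ in how the energy is computed, not in the structures: the geometries are those of B3LYP-D3(BJ)/def2-SVP; by reaction energy is meant the difference between the separate, relaxed molecules of the two sides. For this step the calculation gives a reaction energy of 17.7 kcal/mol at M06-2X/def2-TZVP and of 22.5 kcal/mol at ωB97M-V/def2-TZVP: a shift of +4.8 kcal/mol. In this class, with 261 steps counted, the median shift is +4.7 kcal/mol and eight of ten fall between +4.4 kcal/mol and +5.0 kcal/mol; this step is among those counted and lies inside that span. With a further step of this class in hand, the reaction energy at ωB97M-V/def2-TZVP is estimated as the one at M06-2X/def2-TZVP plus 4.7 kcal/mol, with a margin of 0.3 kcal/mol (how far that span reaches from its median); it is the shift's spread that the margin measures: how near either level comes to the true value is another matter. Worked on this step, 17.7 kcal/mol plus 4.7 kcal/mol makes 22.4 kcal/mol; at ωB97M-V/def2-TZVP the calculation gives 22.5 kcal/mol, 0.1 kcal/mol away, inside the margin.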